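In `C(C[C:6](C)C(=O)O)CCn1cnc2c1NC=NC[C@@H]2O.O=C(OC)[CH:1]=[CH2:3]>>O=C(OC)[CH:1][CH2:3][C@@:6](C(O)=O)(CCCCn1cnc2[C@H](CN=CNc21)O)C`, C6 bears a methyl group, a carboxylic acid group and a chain of four methylene groups that runs to a ring nitrogen. C3 is the terminal methylene carbon of the methyl acrylate, and C1 next to it carries the ester group. What happens here is an addition of a carbon radical to an alkene that carries an acceptor group. C6-C3 forms as a new bond, and C3-C1 falls to a single bond.

The forecaster reasoned that the spin at C6 would spread into the carbonyl of the acid group, and that much of this stabilisation would be lost at the transition state. The forecaster argued that the acid group would make the radical somewhat electrophilic. A polarity mismatch with the electron-poor acrylate should then give little charge-transfer help. The forecaster thought that part of the weak binding between the partners would also be lost at the transition state. For the forming bond, the forecaster judged that a stabilised tertiary radical should reach its transition state slightly later than a very reactive radical. It also expected repulsion to keep the partners apart.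

The geometry comes next: the computed saddle point shows C6-C3 of length 2.20 Å in the transition state, beside C3-C1 of length 1.36 Å at the transition state. The guess of 2.27 Å for C6-C3 ended up 0.07 Å too long. The two outer structures give a C3-C1 length of 1.32 Å at the reactant end and C3-C1 measuring 1.48 Å at the product end of the path, with C6-C3 measuring 1.56 Å at the product end.

How high is the step? Geometries and energies were computed with the neural network potential OrbMol v2. The measure is gas-phase electronic energy, from the complex of both partners. The computation finds a 14.4 kcal/mol barrier. The blind guess of 10.0 kcal/mol for the barrier came out 4.4 kcal/mol too low. The balance of the step is a reaction energy of -8.2 kcal/mol from the first minimum to the last. Only one starting conformer and arrangement of the partners was followed. The potential approximates ωB97M-V with def2-TZVPD. The drawing leaves out a hydrogen bond from a hydroxyl hydrogen of the substrate to a carbonyl oxygen of the methyl acrylate, present at the start.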